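`CO[C-:1]([CH:5]=[CH2:4])[N+:7]#[C:2]C>>CO[C:1]1=[CH:5][CH2:4][C:2](C)=[N:7]1`

`C[C:2]#[N+:7][C-:1](c1ccc(Cl)cc1)[CH:5]=[CH2:4]>>C[C:2]1=[N:7][C:1](c2ccc(Cl)cc2)=[CH:5][CH2:4]1`

The two reactions drawn here belong to one class: read from left to right, each is a 1,5-electrocyclisation of a C-vinyl nitrile ylide.

The two structures differ at one position, the group on C1: the methoxy member carries a methoxy group there, bonded through its oxygen, and the 4-chlorophenyl member carries a benzene ring, bonded through the ring carbon opposite the chlorine. The rest of the drawing is common to both. In each reactant C1 bears the formal negative charge and is bonded to N7, which bears the formal positive charge; N7 is triply bonded to C2, and C2 carries a methyl group. C1 also holds a vinyl group, with C5 as its inner carbon and C4 as its terminal methylene end. One bond forms in each reaction, C2-C4, and none is drawn to break. C5-C4 drops to a single bond and C1-C5 rises to a double bond. The triple bond of the reactant stands as a double bond in each product, between the same two atoms. The changed group sits on C1, which is no end of the new bond: C1 stands two bonds from C4 through C5, and two bonds from C2 through N7. Each product is a neutral five-membered ring of four carbons and one nitrogen, holding a carbon-carbon double bond, a carbon-nitrogen double bond and one methylene group, and it retains the methoxy or 4-chlorophenyl group.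

Each structure is the one optimised at B3LYP-D3(BJ)/def2-SVP, whatever the level of its energy; the numbers compared are electronic energies in the gas phase; the zero of both barriers is the reactant at its lowest located minimum; which barrier is the lower is said only for gaps over 1.0 kcal/mol.

At B3LYP/def2-SVP, the methoxy member has a barrier of 11.2 kcal/mol and the 4-chlorophenyl member one of 12.1 kcal/mol; with 0.9 kcal/mol between the two, the barriers are too close to call.

The methoxy member's barrier stands at 10.1 kcal/mol and the 4-chlorophenyl member's at 11.4 kcal/mol at B3LYP-D3(BJ)/def2-SVP; the methoxy member's is the lower by 1.3 kcal/mol.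

Set against B3LYP/def2-SVP, B3LYP-D3(BJ)/def2-SVP moves the methoxy member's barrier by -1.1 kcal/mol and the 4-chlorophenyl member's by -0.7 kcal/mol; taken as the 4-chlorophenyl member's barrier less the methoxy member's, the gap is +0.9 kcal/mol at B3LYP/def2-SVP and +1.3 kcal/mol at B3LYP-D3(BJ)/def2-SVP, a move of 0.4 kcal/mol.

Among 112 counted pairs that 98 reactions of the class form, the median size of a barrier's move is 1.1 kcal/mol, that of a gap's move 0.4 kcal/mol; 0.8 kcal/mol or less is the move of eight gaps in ten; where the gap is called at B3LYP/def2-SVP, in 61 pairs, the order holds at B3LYP-D3(BJ)/def2-SVP in 47, turns in none and is too close to call in 14; this pair is one of those counted.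

With a further pair of the class in view, the gap at B3LYP/def2-SVP stands for the gap at B3LYP-D3(BJ)/def2-SVP, give or take 0.8 kcal/mol in eight cases of ten; against a gap's 0.4 kcal/mol, a barrier's own median move is 1.1 kcal/mol: twice as much or more; the 0.8 kcal/mol comes from the spread of the gaps' moves and says nothing of the error of either level.

This pair's gap moves by 0.4 kcal/mol, within the allowance of 0.8 kcal/mol; the order of the two is too close to call at B3LYP/def2-SVP and called at B3LYP-D3(BJ)/def2-SVP, with the methoxy member the lower.

How often such an estimate holds was counted on some computed cases of the class; for further cases it may hold less often.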